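Reading the groups off the drawing, `CC(=O)O[C:1]1=[CH:4][C:5](=O)[C@H:8]1C#N>>CC(=O)O/[C:1]([CH:4]=[C:5]=O)=[CH:8]\C#N`: C1 carries an acetoxy group through its ester oxygen, C8 carries a cyano group and one hydrogen and is a stereocentre, C5 carries the ketone oxygen, and C4 carries one hydrogen. As drawn, from left to right, this step is an electrocyclic ring opening of a cyclobutenone to a vinylketene. The left side is a four-membered carbon ring holding one ketone and one ring double bond, with the acetoxy and cyano groups on neighbouring ring carbons. In that ring, C1 is double-bonded to C4, C4 is joined to the carbonyl carbon C5, and C8 links C5 back to C1. The right side is an open chain. C5-C8 breaks, and no new pair of atoms is bonded on the product side. C5-C4 rises to a double bond, and C5 is then the ketene carbon, with double bonds to C4 and to its oxygen. C1-C8 rises to a double bond, and C4-C1 drops to a single bond. C8 is now an alkene carbon bearing the cyano group and its hydrogen, and its stereocentre is gone. The drawing puts the cyano group and the acetoxy oxygen on the same side of C1-C8. A reaction energy is the difference between the minima at the two ends of the path; the energies are electronic, in the gas phase; the two levels differ in how the energy is computed, not in the structures: the geometries are those of B3LYP-D3(BJ)/def2-SVP. From M06-2X/def2-TZVP to ωB97M-V/def2-TZVP this step's reaction energy goes from -3.6 kcal/mol to -1.5 kcal/mol: the reaction energy shifts by +2.1 kcal/mol. Over 127 counted steps of this class, the same change of level shifts the reaction energy by +2.6 kcal/mol in the median, by +2.1 kcal/mol to +3.4 kcal/mol in eight of ten; among those counted, this step lies at the lower end of that span. Given a further step of the class, add 2.6 kcal/mol to its reaction energy at M06-2X/def2-TZVP to estimate the one at ωB97M-V/def2-TZVP, with a margin of 0.8 kcal/mol (how far that span reaches from its median); the margin tells how well the one level can stand in for the other in this class, not how accurate either is. This step by the rule: -3.6 kcal/mol plus 2.6 kcal/mol comes to -1.0 kcal/mol; the calculation at ωB97M-V/def2-TZVP has -1.5 kcal/mol, 0.5 kcal/mol away, inside the margin.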